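Look at the reaction as drawn: `C/[C:4]([CH3:7])=[CH:8]/[C:3](C)=[N:6]/c1ccccc1>>C[C:4](=[CH2:7])/[CH:8]=[C:3](/C)[NH:6]c1ccccc1`. On the left, C7 is a methyl carbon on C4, and H7 is one of its hydrogens. C4 carries another methyl group and stands double-bonded to C8. C8 is joined to C3, which carries a methyl group of its own and a double bond to N6, and N6 carries the phenyl ring. What has to change? H7-N6 forms and H7-C7 breaks. C7-C4 rises to a double bond, C8-C3 rises to a double bond, C4-C8 drops to a single bond and C3-N6 drops to a single bond.

As drawn, from left to right, this step is a [1,5] sigmatropic shift of hydrogen from a methyl group, cis to the imine carbon and facing the lone pair of nitrogen, to the nitrogen of a 1-azadiene, giving a dienamine.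

How high should that climb be, before you look at any calculation? The forecaster reasoned that the hydrogen would have to bridge two atoms set apart. It thought the chain would have to bend considerably. The forecaster argued that the nitrogen end should ease the shift somewhat. It reasoned, mistakenly, that the methyl hydrogen would have no activation beyond ordinary allylic character, when in fact the conjugated imine also acidifies it through the alkene.

And where should the step end? The reactant pairs a trisubstituted alkene with a conjugated imine, and the product has a terminal alkene, a conjugated diene and an enamine nitrogen on the phenyl ring. The forecaster reasoned that turning an imine into an enamine should cost energy. It expected the loss of alkene substitution to cost energy as well. It thought the extended conjugation with the phenyl ring would pay back part of that. The forecaster expected the product to lie above the reactant.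

Now, which barrier do you mean? One saddle point can carry several numbers, all of them correct. Fix the convention: unless something else is named, an energy here is an electronic energy at ωB97M-V/def2-TZVP on geometries from B3LYP-D3(BJ)/def2-SVP in the gas phase and a barrier is counted from the reactant at its lowest located minimum. On that footing the calculation gives a barrier of 28.8 kcal/mol at ωB97M-V/def2-TZVP//B3LYP-D3(BJ)/def2-SVP in the gas phase, in electronic energy, above the reactant at its lowest located minimum. As to the height, the blind forecast of 33.0 kcal/mol for the barrier in electronic energy above the reactant at its lowest located minimum at ωB97M-V/def2-TZVP//B3LYP-D3(BJ)/def2-SVP in the gas phase lies 4.2 kcal/mol over the calculated value.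

Bring in zero-point energy and you have a barrier of 26.0 kcal/mol at ωB97M-V/def2-TZVP//B3LYP-D3(BJ)/def2-SVP in the gas phase, in electronic energy with zero-point energy, above the reactant at its lowest located minimum. Enthalpy comes next, with a barrier of 25.4 kcal/mol at ωB97M-V/def2-TZVP//B3LYP-D3(BJ)/def2-SVP in the gas phase, in enthalpy, above the reactant at its lowest located minimum. Free energy in its harmonic form gives a barrier of 26.9 kcal/mol at ωB97M-V/def2-TZVP//B3LYP-D3(BJ)/def2-SVP in the gas phase, in free energy (harmonic, 1 atm), above the reactant at its lowest located minimum. Treat the low modes after Grimme and you arrive at a barrier of 26.6 kcal/mol at ωB97M-V/def2-TZVP//B3LYP-D3(BJ)/def2-SVP in the gas phase, in free energy (low modes after Grimme, 1 atm), above the reactant at its lowest located minimum.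

What is a standard state? For a dissolved species, it is the reference concentration at which its free energy is counted. Move to the molar standard state and the harmonic treatment gives a barrier of 26.9 kcal/mol at ωB97M-V/def2-TZVP//B3LYP-D3(BJ)/def2-SVP in the gas phase, in free energy (harmonic, 1 M), above the reactant at its lowest located minimum. Keep that standard state, take the Grimme treatment, and you have a barrier of 26.6 kcal/mol at ωB97M-V/def2-TZVP//B3LYP-D3(BJ)/def2-SVP in the gas phase, in free energy (low modes after Grimme, 1 M), above the reactant at its lowest located minimum.

Now keep the structures as they are and change the method. Level after level on the same structures (the saddle point and the minima on both sides, from B3LYP-D3(BJ)/def2-SVP), the barrier in electronic energy above the reactant at its lowest located minimum in the gas phase reads 24.7 kcal/mol at B3LYP-D3(BJ)/def2-SVP, 28.0 kcal/mol at M06-2X/6-311+G(d,p), 30.1 kcal/mol at M06-2X/6-31G(d), 28.0 kcal/mol at ωB97X-D/def2-TZVP and 28.8 kcal/mol at ωB97M-V/def2-TZVP. Take the shifts against the geometry's own level one at a time. Set against B3LYP-D3(BJ)/def2-SVP, M06-2X/6-311+G(d,p)//B3LYP-D3(BJ)/def2-SVP raises the barrier, counted from the reactant at its lowest located minimum, by 3.3 kcal/mol; both barriers are in electronic energy in the gas phase. Set against B3LYP-D3(BJ)/def2-SVP, M06-2X/6-31G(d)//B3LYP-D3(BJ)/def2-SVP raises the barrier, counted from the reactant at its lowest located minimum, by 5.4 kcal/mol; both barriers are in electronic energy in the gas phase. Set against B3LYP-D3(BJ)/def2-SVP, ωB97X-D/def2-TZVP//B3LYP-D3(BJ)/def2-SVP raises the barrier, counted from the reactant at its lowest located minimum, by 3.3 kcal/mol; both barriers are in electronic energy in the gas phase.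

Where does the step lead? The path ends with a 4.8 kcal/mol reaction energy at ωB97M-V/def2-TZVP//B3LYP-D3(BJ)/def2-SVP in the gas phase, in electronic energy, between the minima at the two ends of the path. The step carries a 4.8 kcal/mol reaction energy at ωB97M-V/def2-TZVP//B3LYP-D3(BJ)/def2-SVP in the gas phase, in electronic energy, between the reactant and the product, each at its lowest located minimum. It also has a 3.5 kcal/mol reaction energy at B3LYP-D3(BJ)/def2-SVP in the gas phase, in electronic energy, between the minima at the two ends of the path. The blind forecast of 4.0 kcal/mol for the reaction energy in electronic energy between the reactant and the product, each at its lowest located minimum at ωB97M-V/def2-TZVP//B3LYP-D3(BJ)/def2-SVP in the gas phase lies 0.8 kcal/mol under the calculated value and counts as a hit.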